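`[H]/[N:7]=[C:5](/[CH:3]=[CH:6]\[N:2]=[CH2:1])[NH2:4]`

A: Begin with the ring in which the bonds change. At the saddle point the reacting atoms form a ring of five atoms: N4, C5, C3, C6 and N2.

B: Give me the structures, then.

A: The reactant is `[H]/[N:7]=[C:5](/[CH:3]=[CH:6]\[N:2]=[CH2:1])[NH2:4]`. C5 carries the imine nitrogen N7 and the amino nitrogen N4, and it is joined to C3. C3 is doubly bonded to C6, and C6 is joined to N2, which is doubly bonded to the methylene carbon C1.

B: And the product?

A: It is `[H]/[N:7]=[C-:5]/[CH:3]=[CH:6]\[N+:2](=[CH2:1])[NH2:4]`. The amino group has moved along the chain. C5-N4 breaks, and N4-N2 forms.

B: So N2 ends with four bonds' worth of valence and a formal positive charge, and C5 is left with a formal negative charge?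

A: Yes, as drawn. C5 keeps its links to N7 and C3, and N2 keeps its double bond to C1. No ring remains in the product drawing.

B: Charges are separated where there were none, and a nitrogen-nitrogen bond takes the place of a carbon-nitrogen bond. How high is the barrier, and how does the number depend on the level that is asked?

A: A word on the set-up. The saddle point and the minima on both sides were optimised at B3LYP-D3(BJ)/def2-SVP; every other level is a single point on those geometries. As for the convention, barriers are counted from the minimum at the reactant end of the path; unless something else is named they are given in electronic energy, in the gas phase, at B3LYP-D3(BJ)/def2-SVP.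

B: Then the barriers, one level after another.

A: In the calculation, on the geometries optimised at B3LYP-D3(BJ)/def2-SVP, the saddle point's and those of the minima on both sides, the barrier in electronic energy above the minimum at the reactant end of the path in the gas phase comes to 88.6 kcal/mol at B3LYP-D3(BJ)/def2-SVP, 89.4 kcal/mol at B3LYP/def2-SVP, 92.4 kcal/mol at M06-2X/def2-TZVP and 92.6 kcal/mol at ωB97M-V/def2-TZVP.

B: What of the reaction energies? Where does the product minimum lie?

A: At the geometry's own level the step has a reaction energy in electronic energy between the minima at the two ends of the path at B3LYP-D3(BJ)/def2-SVP in the gas phase that comes to 70.0 kcal/mol. With the dispersion term left out, it has a reaction energy in electronic energy between the minima at the two ends of the path at B3LYP/def2-SVP//B3LYP-D3(BJ)/def2-SVP in the gas phase that comes to 70.1 kcal/mol.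

B: And the two levels with the other basis set?

A: One of them yields a reaction energy in electronic energy between the minima at the two ends of the path at M06-2X/def2-TZVP//B3LYP-D3(BJ)/def2-SVP in the gas phase that comes to 71.8 kcal/mol. The other yields a reaction energy in electronic energy between the minima at the two ends of the path at ωB97M-V/def2-TZVP//B3LYP-D3(BJ)/def2-SVP in the gas phase that comes to 74.7 kcal/mol.

B: Now the shifts of the barrier against the geometry's own level, in the same order. Which way does each go?

A: To start, going from B3LYP-D3(BJ)/def2-SVP to B3LYP/def2-SVP//B3LYP-D3(BJ)/def2-SVP, in electronic energy in the gas phase, moves the barrier, counted from the minimum at the reactant end of the path, by 0.8 kcal/mol, which counts as about the same.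

B: Next level?

A: There, going from B3LYP-D3(BJ)/def2-SVP to M06-2X/def2-TZVP//B3LYP-D3(BJ)/def2-SVP, in electronic energy in the gas phase, raises the barrier, counted from the minimum at the reactant end of the path, by 3.8 kcal/mol.

B: And the remaining one?

A: Finally, going from B3LYP-D3(BJ)/def2-SVP to ωB97M-V/def2-TZVP//B3LYP-D3(BJ)/def2-SVP, in electronic energy in the gas phase, raises the barrier, counted from the minimum at the reactant end of the path, by 4.0 kcal/mol.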